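Which bonds change in `O=[N+]([O-])c1ccc([C:4]#[N+:2][N-:6][CH:9]=[CH2:1])cc1>>O=[N+]([O-])c1ccc([C:4]2=[N:2][N:6]=[CH:9][CH2:1]2)cc1`, and what barrier does this step have?

Start with C4-C1: that is the one bond to be made, and it joins the two ends of the chain C4, N2, N6, C9, C1. Every bond of that chain stays in place, with its drawn order either changed or kept. The step drawn here, read from left to right, is a 1,5-electrocyclisation of an N-vinyl nitrile imine.

Take the reactant along its chain. C4 bears the para-nitrophenyl group and carries no hydrogen. C4 is joined to N2 by a triple bond, and N2 carries the formal positive charge. N2 is singly bonded to N6, which carries the formal negative charge and bears the vinyl group through C9. C9 bears one hydrogen and is doubly bonded to C1, a methylene end with two hydrogens. The nitro group stands para to C4 on the benzene ring, and neither its atoms nor the ring carbons carry labels in the reaction.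

Three drawn orders change. C4-N2 goes from a triple bond to a double bond. N6-C9 rises to a double bond. C9-C1 drops to a single bond.

The product holds a new five-membered ring of C4, N2, N6, C9 and C1, closed by the new bond C4-C1. C4 now bears the aryl group, a double bond to N2 and a single bond to C1. C1 is a ring methylene between C4 and C9, and the formal charges on N2 and N6 are gone.

Counted from the reactant at its lowest located minimum: electronic energies, gas phase, geometries from B3LYP-D3(BJ)/def2-SVP throughout. 20.7 kcal/mol at B3LYP/def2-SVP, 18.7 kcal/mol at B3LYP-D3(BJ)/def2-SVP: this step's barrier moves by -2.0 kcal/mol between the two. Among the 52 steps of its class computed alike the median move is -1.8 kcal/mol; between -2.0 kcal/mol and -1.2 kcal/mol lie eight of ten: this step lies at the lower edge of that span. For a next step of this class computed alike: add the class's median to the barrier at B3LYP/def2-SVP and allow for 0.6 kcal/mol: in eight of ten or more of these steps the sum lay that near the barrier at B3LYP-D3(BJ)/def2-SVP. On this step itself 20.7 kcal/mol with the median added gives 18.9 kcal/mol, 0.2 kcal/mol from the 18.7 kcal/mol at B3LYP-D3(BJ)/def2-SVP: within that allowance; without the median added the miss is 2.0 kcal/mol; this step is itself among the 52 steps counted.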